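A student asks: when this azide and this alkene join into a ring, which carbon goes to which nitrogen, and how high is the barrier each way?

Let us take it slowly and begin with the drawings. The azide is `C=C[N:1]=[N+:7]=[N-:3]`. N1 carries the vinyl group, N7 stands in the middle of the chain, and N3 is the bare terminal nitrogen. The alkene is `CCO[C:2](C)=[CH2:5]`. C2 carries a methyl group and an ethoxy group, and C5 is a bare methylene end. So each molecule has one end with a substituent and one end without.

Two new bonds form on each path, and each path closes a ring of five atoms: N1, N7, N3 and the two carbons. The same five atoms react both ways, and only the pairing differs. One way is the substituted carbon at substituted nitrogen path, in which N1-C2 and N3-C5 form, drawn as `C=C[N:1]=[N+:7]=[N-:3].CCO[C:2](C)=[CH2:5]>>C=C[N:1]1[N:7]=[N:3][CH2:5][C@:2]1(C)OCC`. It ends in `C=C[N:1]1[N:7]=[N:3][CH2:5][C@:2]1(C)OCC`, with C2 sitting on N1. The other way is the substituted carbon at terminal nitrogen path, in which N1-C5 and N3-C2 form, drawn as `C=C[N:1]=[N+:7]=[N-:3].CCO[C:2](C)=[CH2:5]>>C=C[N:1]1[N:7]=[N:3][C@@:2](C)(OCC)[CH2:5]1`. It ends in `C=C[N:1]1[CH2:5][C@:2](C)(OCC)[N:3]=[N:7]1`, with C2 sitting on N3. On either path C2-C5 drops to a single bond, and N1-N7 drops to a single bond too.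

Before any number, hear how a forecaster reasoned from the structures. The forecaster reasoned that the ethoxy group would make the alkene push electrons into the azide. The forecaster expected that the alkene would attack as a nucleophile through C5. It reasoned that N3 would be the more electrophilic end of the azide. Positive charge should then gather on C2 next to the ethoxy oxygen and the methyl group, while negative charge should gather on N1 next to the vinyl group. The other pairing would join C5 to the less electrophilic end of the azide, and the forecaster reasoned that the orbitals would be mismatched at both ends. The forecaster expected that the substituted carbon at substituted nitrogen path would have the clearly lower barrier, and it guessed a size for the gap.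

Unless something else is named, an energy here is an electronic energy at ωB97M-V/def2-TZVP on geometries from B3LYP-D3(BJ)/def2-SVP in the gas phase and a barrier is counted from the separated molecules. The blind forecast that the substituted carbon at substituted nitrogen path would have the lower barrier holds: the barrier in electronic energy above the separated molecules at ωB97M-V/def2-TZVP//B3LYP-D3(BJ)/def2-SVP in the gas phase on the substituted carbon at terminal nitrogen path, 25.9 kcal/mol, is higher than that on the substituted carbon at substituted nitrogen path, 21.8 kcal/mol. On the size of the gap, the blind forecast of 3.5 kcal/mol for the gap by which the substituted carbon at substituted nitrogen path would lie below the other, both barriers taken in electronic energy above the separated molecules at ωB97M-V/def2-TZVP//B3LYP-D3(BJ)/def2-SVP in the gas phase, came out 0.6 kcal/mol too small, which counts as a hit.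

Now the verdict of the calculation in its own terms. The substituted carbon at substituted nitrogen path is favoured over the substituted carbon at terminal nitrogen path, of the paths computed. Put as one figure, the barrier in electronic energy above the separated molecules at ωB97M-V/def2-TZVP//B3LYP-D3(BJ)/def2-SVP in the gas phase of the substituted carbon at terminal nitrogen path lies 4.1 kcal/mol above that of the substituted carbon at substituted nitrogen path.

Next we look inside the saddle points, where on each path the reacting atoms form a ring of five atoms. For this part, the charges are IAO charges and the bond orders are of Wiberg's kind, in the IAO basis, at B3LYP-D3(BJ)/def2-SVP. The transition state is early in both paths. One saddle point has N1-C2 at 2.30 Å and N3-C5 at 2.05 Å at the transition state of the substituted carbon at substituted nitrogen path. Read as progress along the two forming bonds, at the transition state of the substituted carbon at substituted nitrogen path, N3-C5 is further along than N1-C2. Turn now to the other path: N1-C5 at the transition state of the substituted carbon at terminal nitrogen path, 2.13 Å, and N3-C2, 2.15 Å, are about the same.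

What about the ring products themselves? The reaction energy in electronic energy between the separate, relaxed molecules of the two sides at ωB97M-V/def2-TZVP//B3LYP-D3(BJ)/def2-SVP in the gas phase on the substituted carbon at substituted nitrogen path, -31.0 kcal/mol, and that on the substituted carbon at terminal nitrogen path, -30.4 kcal/mol, are about the same. Beside the barriers we began with stands a second pair: the barrier in electronic energy above the separated molecules at B3LYP-D3(BJ)/def2-SVP in the gas phase on the substituted carbon at substituted nitrogen path, 13.8 kcal/mol, is lower than that on the substituted carbon at terminal nitrogen path, 19.0 kcal/mol.

Last come the charges on the ring atoms, one saddle point at a time. The two carbons of the alkene carry 0.27 e on C2 at the transition state of the substituted carbon at substituted nitrogen path and -0.35 e on C5. On the other path the same two atoms carry 0.22 e on C2 at the transition state of the substituted carbon at terminal nitrogen path and -0.30 e on C5. For the terminal nitrogen, the calculation has -0.16 e on N3 at the transition state of the substituted carbon at substituted nitrogen path, and then -0.18 e on N3 at the transition state of the substituted carbon at terminal nitrogen path. That leaves the nitrogen with the vinyl group: the charge on N1 at the transition state of the substituted carbon at substituted nitrogen path, -0.24 e, is more negative than that at the transition state of the substituted carbon at terminal nitrogen path, -0.17 e.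

Does the barrier go along with the charge on N1 at the transition state?

In this pair the lower barrier in electronic energy above the separated molecules at ωB97M-V/def2-TZVP//B3LYP-D3(BJ)/def2-SVP in the gas phase goes with the more negative charge on N1 at the transition state.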